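Which bonds have to be made and broken in `C[N:9]([SiH3:3])[C:1](c1cccnc1)=[O:4]>>C/[N:9]=[C:1](\c1cccnc1)[O:4][SiH3:3]`?

Si3-O4 has to be made, and Si3-N9 has to be broken. As drawn, from left to right, this step is a 1,3-shift of a silyl group from nitrogen to oxygen. Let us take the two sides in turn, beginning with the molecule on the left, `C[N:9]([SiH3:3])[C:1](=[O:4])c1cccnc1`. It is an amide. C1 is the carbonyl carbon: it has a double bond to O4, a single bond to N9 and a single bond to a pyridine ring. That ring has six atoms, one of them a nitrogen, and one ring carbon stands between the ring nitrogen and the ring carbon that carries C1. N9 has three partners: C1, a methyl group and the silyl group, whose silicon is Si3. O4 is bonded to C1 alone.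

Now the molecule on the right, `C/[N:9]=[C:1](/[O:4][SiH3:3])c1cccnc1`, a silyl imidate. Here O4 links C1 to Si3, and N9 has two partners, C1 and the methyl group. N9-C1 rises to a double bond. C1-O4 drops to a single bond. As drawn, the methyl group on N9 and the pyridine ring on C1 stand on the same side of the N9-C1 double bond.

Electronic energies in the gas phase are used throughout; the two levels differ in how the energy is computed, not in the structures: the geometries are those of B3LYP-D3(BJ)/def2-SVP; by reaction energy is meant the difference between the reactant and the product, each at its lowest located minimum. This step's reaction energy reads 3.7 kcal/mol at B3LYP/def2-SVP and 4.7 kcal/mol at B3LYP-D3(BJ)/def2-SVP: the reaction energy shifts by +1.0 kcal/mol. In this class, with 198 steps counted, shifts run from +1.0 kcal/mol to +3.6 kcal/mol in eight cases of ten, with a median of +1.9 kcal/mol; this step, one of those counted, lies at the lower end of that span. For a further step of this class, add 1.9 kcal/mol to its reaction energy at B3LYP/def2-SVP to estimate the one at B3LYP-D3(BJ)/def2-SVP, allowing 1.7 kcal/mol (how far that span reaches from its median); the margin is on the shift between the two levels alone, not on how accurate either level is. Worked on this step, 3.7 kcal/mol plus 1.9 kcal/mol makes 5.6 kcal/mol; the calculation at B3LYP-D3(BJ)/def2-SVP has 4.7 kcal/mol, 0.9 kcal/mol away, inside the margin.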